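On the imine `C[CH2:3]/[C:7](C)=[N:5]\[CH3:8]`, the carbon C7 carries a methyl group and an ethyl group and is double-bonded to N5. The ethyl group is attached through its methylene carbon C3, which bears two hydrogens and a terminal methyl group. N5 bears a methyl group of its own, C8, and H8 is one of the three hydrogens on that carbon. As drawn, C8 and C3 stand on the same side of the imine double bond. The reactant is a single molecule with five carbons and one nitrogen, and it carries no formal charge.

What does the step do to this molecule? With the atoms labelled, it reads `C/[C:7](=[N:5]/[CH3:8])[CH2:3]C>>C[CH3:3].C[C-:7]=[N+:5]=[CH2:8]`. Its class: steps of two public data sets, computed anew, in which bonds between the same elements form, break and change their order in the same pattern.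

Which bonds change? Two bonds break: C3-C7, which holds the ethyl group on the imine carbon, and C8-H8, on the methyl group at nitrogen. One bond forms, C3-H8, and it joins the hydrogen from C8 to the methylene carbon of the ethyl group. C8-N5 rises to a double bond. The methyl group on C7 and the terminal methyl group of the ethyl chain are bystanders in the list of changes.

What comes out? One molecule gives two. The ethyl group leaves as ethane, `C[CH3:3]`, with H8 as a new hydrogen on C3. The other three carbons stay in `[CH2:8]=[N+:5]=[C-:7]C`, where N5 stands between two double bonds and carries a formal positive charge, C7 carries a formal negative charge and keeps its methyl group, and C8 is a methylene end.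

Barriers from the minimum at the reactant end of the path, in electronic energy, in the gas phase, on geometries optimised at B3LYP-D3(BJ)/def2-SVP.

From B3LYP/def2-SVP to B3LYP-D3(BJ)/def2-SVP this step's barrier goes from 85.3 kcal/mol to 85.9 kcal/mol: by +0.6 kcal/mol. Its class, 79 steps computed alike, has a median of -0.2 kcal/mol for that change, with eight of ten from -0.6 kcal/mol to +0.7 kcal/mol: this step lies inside that span. Between B3LYP/def2-SVP and B3LYP-D3(BJ)/def2-SVP the class's median move is small, -0.2 kcal/mol: on a next step of this class computed alike it is the allowance that counts: 0.9 kcal/mol around the barrier at B3LYP/def2-SVP with the median added, as in eight of ten or more of these steps. On this step itself 85.3 kcal/mol with the median added gives 85.1 kcal/mol, 0.8 kcal/mol from the 85.9 kcal/mol at B3LYP-D3(BJ)/def2-SVP: within that allowance; with nothing added the two barriers lie 0.6 kcal/mol apart; this step is one of the 79 steps counted. This step's barrier is better taken from ωB97M-V/def2-TZVP, which on the same geometries gives 93.6 kcal/mol.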